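`CCC(=O)c1ccc(-[c:3]2[n:5][n:8][n:6](C)[n:9]2)o1`

Notes on this one, from the drawing. The tetrazole ring has five atoms: C3, N5, N8, N6 and N9. C3 carries the furan ring, and that furan bears a propanoyl ketone on the other carbon next to its ring oxygen. N6 carries the methyl group. N9 sits between C3 and N6, and N5 and N8 carry no substituent. The reaction as drawn: `CCC(=O)c1ccc(-[c:3]2[n:5][n:8][n:6](C)[n:9]2)o1>>CCC(=O)c1ccc([C:3]#[N+:9][N-:6]C)o1.[N:5]#[N:8]`. The step drawn here, read from left to right, is a loss of dinitrogen from a 2,5-disubstituted tetrazole to a nitrile imine.

Reading the drawing, C3-N5 and N6-N8 break. N5 and N8 leave as dinitrogen, while C3, N9 and N6 stay on the furan as the nitrile imine.

From these structures, the forecaster reasoned that the ring would lose its stabilization before the triple bond of dinitrogen was made. It expected that lag to be the source of the barrier. The forecaster argued that C3-N5 would stretch first. The furan ring on C3 should take up the positive character developing there, while N5 would pass electron density toward the nascent dinitrogen. Breaking N6-N8 first would pile negative character on the methylated N6, which the forecaster judged the worse arrangement. The forecaster pictured the two bonds as coupled through the ring. No intermediate should appear between them, so the path should run in a single stage through one transition state. Dinitrogen would gain its stability only near the end, so the transition state should resemble the products. The forecaster concluded that it would be late.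

Now along the path. What follows is electronic energy at B3LYP-D3(BJ)/def2-SVP in the gas phase wherever nothing else is named, with each barrier counted from the minimum at the reactant end of the path. Charges are IAO charges and bond orders are Wiberg bond orders in the IAO basis.

How many stages does the path have? The blind forecast that the path would run in one stage holds: the path has a single stage.

Start with C3-N5 and N6-N8: 2% into the stretch of the path in which the bonds change, the electronic energy at B3LYP-D3(BJ)/def2-SVP in the gas phase stands at 9.2 kcal/mol above the minimum at the reactant end of the path; C3-N5 is 1.38 Å long (bond order 1.26), N6-N8 is 1.44 Å long (1.17).

Where does the transition state lie? The transition state comes at 56% of the stretch of the path in which the bonds change. At that saddle point, look again at C3-N5 and N6-N8: 56% into the stretch of the path in which the bonds change, the electronic energy at B3LYP-D3(BJ)/def2-SVP in the gas phase stands at 44.0 kcal/mol above the minimum at the reactant end of the path; C3-N5 is 1.81 Å long (bond order 0.52), N6-N8 is 2.14 Å long (0.34). On its place along the path, the blind forecast that the transition state would be late holds: judged by how far the bond changes have come at the transition state, 68% on average (under 40% early, over 60% late), the transition state is late; the per cent of the stretch says where it lies on the way, which is another measure.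

How high is the climb? The calculation arrives at a barrier of 52.3 kcal/mol in electronic energy above the minimum at the reactant end of the path at ωB97M-V/def2-TZVP//B3LYP-D3(BJ)/def2-SVP in the gas phase. Beside it stands a barrier of 44.0 kcal/mol in electronic energy above the minimum at the reactant end of the path at B3LYP-D3(BJ)/def2-SVP in the gas phase. The blind forecast of 42.0 kcal/mol for the barrier in electronic energy above the minimum at the reactant end of the path at B3LYP-D3(BJ)/def2-SVP in the gas phase came out 2.0 kcal/mol too low, which counts as a hit.

What of the sequence of C3-N5 and N6-N8? C3-N5 reaches half of its change at 49% of the stretch of the path in which the bonds change, and N6-N8 reaches half of its change at 32% of that stretch. The blind forecast that C3-N5 would change before N6-N8 along the path has the numbers leaning against it: they put N6-N8 ahead, though not by enough on every measure for a firm call.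

At 56% of the stretch of the path in which the bonds change the path is not yet at its end: the energy there lies 21.8 kcal/mol above the minimum at the product end of the path. The step closes with a reaction energy in electronic energy between the minima at the two ends of the path at B3LYP-D3(BJ)/def2-SVP in the gas phase that comes to 22.2 kcal/mol.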